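What barrier does this step have in two kinds of calculation, and what do I allow for on a next step of its kind?

Start from the drawing, `C/[N:2]=[C:3](\N)N[O:5][C:7](N)=O>>C[N:2]([C:7](N)=O)[C:3]1(N)N[O:5]1`.

The steps classed with this one are steps that start from one molecule, taken from a public data set and computed anew; they share one pattern of bonds with it: a carbon-nitrogen bond forms, a carbon-oxygen bond forms, a carbon-oxygen bond breaks and a carbon-nitrogen double bond becomes a single bond.

The class takes in which changing bonds share an atom and leaves out all else in a structure; in size the members go up to 9 non-hydrogen atoms.

Now look at what sits on the reacting atoms. N2 bears a methyl group and is double-bonded to C3. C3 also carries an amino group and a second nitrogen with one hydrogen, and that nitrogen is bonded to O5. O5 links it to C7, the carbon of a carbamoyl unit, which carries a carbonyl oxygen and an amino group. The reactant is an open chain with no ring: a guanidine unit at one end, a carbamate at the other. In the step, C7-O5 breaks and C7-N2 forms, so the carbamoyl unit ends up on N2. C3-O5 forms as well, and C3-N2 drops to a single bond. At the saddle point the reacting atoms N2, C3, O5 and C7 make up a ring of four atoms. New in the product is a three-membered ring of C3, O5 and the nitrogen that joined them from the start. C3 now bears O5, the ring nitrogen, the amino group and N2, while N2 bears the methyl group, C3 and C7.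

Both barriers are electronic energies in the gas phase, counted from the minimum at the reactant end of the path, on geometries from B3LYP-D3(BJ)/def2-SVP.

From B3LYP-D3(BJ)/def2-SVP to ωB97M-V/def2-TZVP this step's barrier goes from 43.5 kcal/mol to 44.2 kcal/mol: by +0.7 kcal/mol.

Its class, 74 steps computed alike, has a median of +0.9 kcal/mol for that change, with eight of ten from -3.3 kcal/mol to +3.1 kcal/mol: this step lies inside that span.

Here the allowance outweighs the class's median move, +0.9 kcal/mol; for a next step computed alike expect the barrier at ωB97M-V/def2-TZVP within 4.2 kcal/mol of its barrier at B3LYP-D3(BJ)/def2-SVP plus the class's median: in the class itself that held for eight of ten or more of the steps.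

With nothing added this step's barrier at B3LYP-D3(BJ)/def2-SVP lies 0.7 kcal/mol from the one at ωB97M-V/def2-TZVP; the class's median brings it to 44.4 kcal/mol, which is 0.2 kcal/mol off: within the allowance.

The 74 steps counted include this step.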